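`COC[N:4]=[N+:3]=[N-:2].O=S(=O)(c1ccc(Cl)cc1)[C:1]#[N:8]`

Start with what sits where. N4 is the azide nitrogen that carries the methoxymethyl group, N3 is the central azide nitrogen, and N2 is the bare end. On the other molecule, C1 is the cyano carbon, bonded directly to the sulfonyl sulfur, and that sulfur also carries a chlorophenyl ring. N8 is the cyano nitrogen.

The reaction as drawn: `COC[N:4]=[N+:3]=[N-:2].O=S(=O)(c1ccc(Cl)cc1)[C:1]#[N:8]>>COC[n:4]1[n:3][n:2][n:8][c:1]1S(=O)(=O)c1ccc(Cl)cc1`

The step drawn here, read from left to right, is a 1,3-dipolar cycloaddition of an organic azide to a cyano group.

Two bonds form, N4-C1 and N2-N8. The ring of the product has five members, four nitrogens and one carbon. The methoxymethyl group stays on N4 and the sulfonyl group stays on C1.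

The saddle point and the minima on both sides were optimised at B3LYP-D3(BJ)/def2-SVP in gas phase. Every other level below is a single point on those structures. Open questions for these notes: how high is the barrier at the geometry's own level, what is the reaction energy there, and how far does each number differ when the level changes?

Unless the sentence names something else, read every energy as electronic energy at B3LYP-D3(BJ)/def2-SVP in the gas phase and every barrier as measured from the separated molecules.

For the geometry's own level, the calculation finds a 6.5 kcal/mol barrier at B3LYP-D3(BJ)/def2-SVP in the gas phase, in electronic energy, above the separated molecules. The reaction itself comes with a -41.6 kcal/mol reaction energy at B3LYP-D3(BJ)/def2-SVP in the gas phase, in electronic energy, between the separate, relaxed molecules of the two sides.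

Now one change at a time, beginning with the same basis set. What comes out at B3LYP/def2-SVP? Its single point yields a 14.4 kcal/mol barrier at B3LYP/def2-SVP//B3LYP-D3(BJ)/def2-SVP in the gas phase, in electronic energy, above the separated molecules. For the two sides of the step it yields a -33.2 kcal/mol reaction energy at B3LYP/def2-SVP//B3LYP-D3(BJ)/def2-SVP in the gas phase, in electronic energy, between the separate, relaxed molecules of the two sides. With B3LYP-D3(BJ)/def2-SVP as the reference, B3LYP/def2-SVP//B3LYP-D3(BJ)/def2-SVP gives a barrier, counted from the separated molecules, that is 7.9 kcal/mol higher, in electronic energy in the gas phase.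

Next, the functional of the geometry's own level stays and the basis set changes. What comes out at B3LYP-D3(BJ)/def2-TZVP? This single point returns a 14.1 kcal/mol barrier at B3LYP-D3(BJ)/def2-TZVP//B3LYP-D3(BJ)/def2-SVP in the gas phase, in electronic energy, above the separated molecules. The step then carries a -31.7 kcal/mol reaction energy at B3LYP-D3(BJ)/def2-TZVP//B3LYP-D3(BJ)/def2-SVP in the gas phase, in electronic energy, between the separate, relaxed molecules of the two sides. With B3LYP-D3(BJ)/def2-SVP as the reference, B3LYP-D3(BJ)/def2-TZVP//B3LYP-D3(BJ)/def2-SVP gives a barrier, counted from the separated molecules, that is 7.6 kcal/mol higher, in electronic energy in the gas phase.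

Keep that basis set and change the functional. How high is the saddle point there? The computed answer is a 17.2 kcal/mol barrier at M06-2X/def2-TZVP//B3LYP-D3(BJ)/def2-SVP in the gas phase, in electronic energy, above the separated molecules. Alongside it stands a -36.9 kcal/mol reaction energy at M06-2X/def2-TZVP//B3LYP-D3(BJ)/def2-SVP in the gas phase, in electronic energy, between the separate, relaxed molecules of the two sides. With B3LYP-D3(BJ)/def2-SVP as the reference, M06-2X/def2-TZVP//B3LYP-D3(BJ)/def2-SVP gives a barrier, counted from the separated molecules, that is 10.7 kcal/mol higher, in electronic energy in the gas phase.

The final level in these notes differs from the geometry's own in functional and in basis set both. On the same structures it has a 13.0 kcal/mol barrier at ωB97X-D/6-311+G(d,p)//B3LYP-D3(BJ)/def2-SVP in the gas phase, in electronic energy, above the separated molecules. For the reaction it has a -41.8 kcal/mol reaction energy at ωB97X-D/6-311+G(d,p)//B3LYP-D3(BJ)/def2-SVP in the gas phase, in electronic energy, between the separate, relaxed molecules of the two sides. With B3LYP-D3(BJ)/def2-SVP as the reference, ωB97X-D/6-311+G(d,p)//B3LYP-D3(BJ)/def2-SVP gives a barrier, counted from the separated molecules, that is 6.5 kcal/mol higher, in electronic energy in the gas phase.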